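Take the azide `[N-:8]=[N+:2]=[N:3]c1cccc(F)c1` and the alkyne `[CH:4]#[C:7]COC(F)(F)F`: one pair of starting molecules, two ways to join them. The azide is a chain of three nitrogens, N3, N2 and N8, with N3 carrying the fluorinated benzene ring and N8 standing at the free end. The alkyne has its triple bond between C7 and C4. C4 carries the hydrogen, and C7 carries the methylene group that leads through an oxygen to the trifluoromethyl group.

Each way of joining them makes two new bonds and closes a five-membered ring of three nitrogens and two carbons. The fork lies in which end of the azide meets which end of the alkyne. On the substituted carbon at substituted nitrogen path, drawn as `Fc1cccc([N:3]=[N+:2]=[N-:8])c1.FC(F)(F)OC[C:7]#[CH:4]>>Fc1cccc(-[n:3]2[n:2][n:8][cH:4][c:7]2COC(F)(F)F)c1`, N3-C7 and N8-C4 form. In the product `Fc1cccc(-n2nncc2COC(F)(F)F)c1`, the carbon with the side chain sits right next to the nitrogen with the benzene ring. On the substituted carbon at terminal nitrogen path, drawn as `Fc1cccc([N:3]=[N+:2]=[N-:8])c1.FC(F)(F)OC[C:7]#[CH:4]>>Fc1cccc(-[n:3]2[n:2][n:8][c:7](COC(F)(F)F)[cH:4]2)c1`, N3-C4 and N8-C7 form. In the product `Fc1cccc(-[n:3]2[cH:4][c:7](COC(F)(F)F)[n:8][n:2]2)c1`, C4 and its hydrogen stand between N3 and C7.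

A chemist who wants one ring isomer has a short list of questions. How far along the road to product does each transition state stand? How high is each barrier, and does one stand clear of the other? Do the two new bonds on a path form evenly? Where does the charge sit at each transition state?

For the progress of the bonds and for the charges, bond orders are Wiberg bond orders in the IAO basis and charges are IAO charges, at B3LYP-D3(BJ)/def2-SVP. On the position of the saddle points, the calculation is plain: the transition state is early in both paths.

Now the energies. The level is ωB97M-V/def2-TZVP//B3LYP-D3(BJ)/def2-SVP in the gas phase, the energies are given in electronic energy and a barrier is counted from the separated molecules, unless something else is named. Side by side, the barrier in electronic energy above the separated molecules at ωB97M-V/def2-TZVP//B3LYP-D3(BJ)/def2-SVP in the gas phase on the substituted carbon at terminal nitrogen path, 18.1 kcal/mol, and that on the substituted carbon at substituted nitrogen path, 18.3 kcal/mol, are about the same. Put as a gap, the barrier in electronic energy above the separated molecules at ωB97M-V/def2-TZVP//B3LYP-D3(BJ)/def2-SVP in the gas phase of the substituted carbon at substituted nitrogen path and that of the substituted carbon at terminal nitrogen path lie 0.2 kcal/mol apart, which counts as about the same. The substituted carbon at terminal nitrogen path and the substituted carbon at substituted nitrogen path lie too close to name a winner.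

What do the two closed rings come to against the starting molecules? The reaction energy in electronic energy between the separate, relaxed molecules of the two sides at ωB97M-V/def2-TZVP//B3LYP-D3(BJ)/def2-SVP in the gas phase on the substituted carbon at terminal nitrogen path, -74.3 kcal/mol, and that on the substituted carbon at substituted nitrogen path, -73.3 kcal/mol, are about the same.

Next, the transition states themselves. In two respects, the two paths are about the same in the mean share of their change in bond order that the two forming bonds have made and the charge on N8, all at the transition state. What differs between them? Start with how evenly each path makes its pair of bonds. The synchronicity at the transition state of the substituted carbon at substituted nitrogen path, 0.88, is smaller than that at the transition state of the substituted carbon at terminal nitrogen path, 1.00. Bond by bond, at the transition state of the substituted carbon at terminal nitrogen path, N8-C7 and N3-C4 are about equally far along.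

Then the atoms that do the joining. N3 carries the benzene ring on both paths, and it meets C7 on one and C4 on the other. What charge does it hold at each transition state? The charge on N3 at the transition state of the substituted carbon at terminal nitrogen path, -0.16 e, is more positive than that at the transition state of the substituted carbon at substituted nitrogen path, -0.19 e. The two alkyne carbons carry -0.04 e on C7 at the transition state of the substituted carbon at substituted nitrogen path and -0.19 e on C4. Across the fork, that pair of carbons carries -0.06 e on C7 at the transition state of the substituted carbon at terminal nitrogen path and -0.16 e on C4.

A second look at the two barriers comes from the method behind the optimised structures, where the barrier in electronic energy above the separated molecules at B3LYP-D3(BJ)/def2-SVP in the gas phase on the substituted carbon at terminal nitrogen path, 12.3 kcal/mol, and that on the substituted carbon at substituted nitrogen path, 11.8 kcal/mol, are about the same.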